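`C[C:8]1=[CH:7][CH:4]=[CH:6]C1.O=C[C:5](Br)=[CH2:9]>>C[C@:8]12C[C@H:6]([CH:4]=[CH:7]1)[CH2:9][C@@:5]2(Br)C=O`

`CO[C:8]1=[CH:7][CH:4]=[CH:6]C1.O=C[C:5](Br)=[CH2:9]>>CO[C@:8]12C[C@H:6]([CH:4]=[CH:7]1)[CH2:9][C@@:5]2(Br)C=O`

As drawn, from left to right, either reaction is a Diels-Alder reaction.

Single change between the two: the methyl member has a methyl group on C8 of the diene, and the methoxy member has a methoxy group there, joined to C8 through its oxygen. The rest of the drawing is shared. Each diene is a cyclopentadiene, a ring of five carbons with double bonds C8-C7 and C4-C6 and one unlabelled methylene carbon linking C6 back to C8. The partner is the same molecule in both reactions, a three-carbon aldehyde: C5 carries bromine and the formyl group and is double-bonded to the terminal methylene carbon C9.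

Two bonds form, C8-C5 and C6-C9. No bond breaks outright. C8-C7 drops to a single bond, C4-C6 drops to a single bond, C5-C9 drops to a single bond, and C7-C4 rises to a double bond. Note the position of the changed group: directly on C8, an atom that gains a bond.

The products are bridged bicycles: a six-carbon ring of C8, C7, C4, C6, C9 and C5, with the methylene carbon spanning C6 and C8. C8 keeps its methyl or methoxy group, and C5 keeps bromine and formyl.

Two barriers that lie 1.0 kcal/mol or less apart count as too close to call; the kind of energy and the medium stay the same throughout: electronic energy, in the gas phase; no structure is optimised anew for either level: the geometries are those of B3LYP-D3(BJ)/def2-SVP; both members' barriers are counted from the separated molecules. Each member's transition state is the exo one; the endo paths are not compared here.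

At M06-2X/def2-TZVP, the methyl member has a barrier of 8.0 kcal/mol and the methoxy member one of 7.2 kcal/mol: 0.8 kcal/mol apart, and so too close to call.

The methyl member's barrier stands at 9.0 kcal/mol and the methoxy member's at 7.8 kcal/mol at ωB97M-V/def2-TZVP; the methoxy member's is the lower by 1.2 kcal/mol.

Going from M06-2X/def2-TZVP to ωB97M-V/def2-TZVP, the barrier of the methyl member moves by +1.0 kcal/mol, that of the methoxy member by +0.6 kcal/mol; the gap between the two, counted as the methoxy member's barrier less the methyl member's, changes from -0.8 kcal/mol to -1.2 kcal/mol, by 0.4 kcal/mol.

For the 3,577 pairs counted in this class, which 3,821 reactions make up, a single barrier moves by a median of 0.8 kcal/mol, the gap of a pair by a median of 0.2 kcal/mol, signs left aside; eight of ten gaps keep within 0.3 kcal/mol; the order that is called at M06-2X/def2-TZVP, in 1,957 pairs, stands at ωB97M-V/def2-TZVP in 1,832, is turned round in none and is too close to call in 125; this pair is among those counted.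

Turning to a further pair of the class, the gap at M06-2X/def2-TZVP carries over to ωB97M-V/def2-TZVP as it is, within 0.3 kcal/mol in eight cases of ten; a barrier by itself moves by 0.8 kcal/mol in the median, at least twice as far as a gap (0.2 kcal/mol); what is counted is how the change of level carries through a pair, not the error of either level.

The gap of this pair moves by 0.4 kcal/mol, which lies beyond the 0.3 kcal/mol of eight in ten; too close to call at M06-2X/def2-TZVP, the pair's order is called at ωB97M-V/def2-TZVP: the methoxy member has the lower barrier.

How often such an estimate holds was counted on some computed cases of the class; for further cases it may hold less often.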